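How much does the barrier of my ring compound differ from one level of theory to the next?

Let us begin with the drawing and then take the levels one at a time. Here is the step: `COC(=O)Oc1cccc(-[c:5]2[n:6][s:4][c:8](=O)[o:1]2)c1>>COC(=O)Oc1cccc([C:5]#[N+:6][S-:4])c1.O=[C:8]=[O:1]`. On the left stands a five-membered ring of O1, C5, N6, S4 and C8. C5 carries the benzene ring, and that benzene ring bears a methyl carbonate group in the meta position. C8 stands between S4 and O1 and carries the carbonyl oxygen. On the right the ring is gone. Two bonds break, C5-O1 and S4-C8. C5-N6 is drawn there as a triple bond, with a positive charge on N6 and a negative charge on S4, and C8-O1 is one of the two double bonds of carbon dioxide. The step drawn here, read from left to right, is a loss of carbon dioxide from a 1,3,4-oxathiazol-2-one to a nitrile sulfide.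

The saddle point and the minima on both sides were optimised at B3LYP-D3(BJ)/def2-SVP in the gas phase. Every other level below is a single point on those geometries. Two questions are open. How high is the barrier at the level of the geometries? And how far does each other level shift it?

Unless something else is named, an energy here is an electronic energy at B3LYP-D3(BJ)/def2-SVP in the gas phase, and a barrier is counted from the reactant at its lowest located minimum. The calculation gives a 34.2 kcal/mol barrier in electronic energy above the reactant at its lowest located minimum at B3LYP-D3(BJ)/def2-SVP in the gas phase. For the step as a whole it has a reaction energy of 14.7 kcal/mol in electronic energy between the separate, relaxed molecules of the two sides at B3LYP-D3(BJ)/def2-SVP in the gas phase.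

Now the other levels, one functional after another. Begin with B3LYP/def2-SVP, which keeps the basis set. This single point yields a 34.2 kcal/mol barrier in electronic energy above the reactant at its lowest located minimum at B3LYP/def2-SVP//B3LYP-D3(BJ)/def2-SVP in the gas phase. The two sides stand apart by a reaction energy of 9.8 kcal/mol in electronic energy between the separate, relaxed molecules of the two sides at B3LYP/def2-SVP//B3LYP-D3(BJ)/def2-SVP in the gas phase. In electronic energy in the gas phase, the change from B3LYP-D3(BJ)/def2-SVP to B3LYP/def2-SVP//B3LYP-D3(BJ)/def2-SVP moves the barrier, counted from the reactant at its lowest located minimum, by 0.0 kcal/mol, which counts as about the same.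

The next level also keeps the basis set and brings in another functional. Its single point yields a 40.3 kcal/mol barrier in electronic energy above the reactant at its lowest located minimum at PBE0-D3(BJ)/def2-SVP//B3LYP-D3(BJ)/def2-SVP in the gas phase. For the two sides there is a reaction energy of 21.7 kcal/mol in electronic energy between the separate, relaxed molecules of the two sides at PBE0-D3(BJ)/def2-SVP//B3LYP-D3(BJ)/def2-SVP in the gas phase. In electronic energy in the gas phase, the change from B3LYP-D3(BJ)/def2-SVP to PBE0-D3(BJ)/def2-SVP//B3LYP-D3(BJ)/def2-SVP raises the barrier, counted from the reactant at its lowest located minimum, by 6.1 kcal/mol.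

The remaining two levels differ from that of the geometries in functional and in basis set. Take M06-2X/6-31G(d). The saddle point there comes out with a 41.7 kcal/mol barrier in electronic energy above the reactant at its lowest located minimum at M06-2X/6-31G(d)//B3LYP-D3(BJ)/def2-SVP in the gas phase. Beside it stands a reaction energy of 20.1 kcal/mol in electronic energy between the separate, relaxed molecules of the two sides at M06-2X/6-31G(d)//B3LYP-D3(BJ)/def2-SVP in the gas phase. In electronic energy in the gas phase, the change from B3LYP-D3(BJ)/def2-SVP to M06-2X/6-31G(d)//B3LYP-D3(BJ)/def2-SVP raises the barrier, counted from the reactant at its lowest located minimum, by 7.5 kcal/mol.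

That leaves ωB97M-V/def2-TZVP. Its single point yields a 41.9 kcal/mol barrier in electronic energy above the reactant at its lowest located minimum at ωB97M-V/def2-TZVP//B3LYP-D3(BJ)/def2-SVP in the gas phase. Beside it stands a reaction energy of 22.2 kcal/mol in electronic energy between the separate, relaxed molecules of the two sides at ωB97M-V/def2-TZVP//B3LYP-D3(BJ)/def2-SVP in the gas phase. In electronic energy in the gas phase, the change from B3LYP-D3(BJ)/def2-SVP to ωB97M-V/def2-TZVP//B3LYP-D3(BJ)/def2-SVP raises the barrier, counted from the reactant at its lowest located minimum, by 7.7 kcal/mol.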